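`C1CC1[C:2]#[N+:5][O-:6].O=C/[CH:8]=[CH:4]/C(F)(F)F>>O=C[C@H:8]1[C:2](C2CC2)=[N:5][O:6][C@@H:4]1C(F)(F)F`

`C1CC1[C:2]#[N+:5][O-:6].CC/[CH:4]=[CH:8]/C=O>>CC[C@H:4]1[O:6][N:5]=[C:2](C2CC2)[C@@H:8]1C=O`

The two reactions drawn here belong to one class: read from left to right, each is a 1,3-dipolar cycloaddition of a nitrile oxide to an alkene.

The single change: C4 carries a trifluoromethyl group in the trifluoromethyl member and an ethyl group in the ethyl member. Everything else in the two drawings is the same. One molecule in both reactions is cyclopropyl nitrile oxide: a three-membered carbon ring hangs on C2, C2 is triple-bonded to N5, N5 is formally positive, and O6 on N5 is formally negative. The other molecule is an open-chain unsaturated aldehyde: the aldehyde group sits on C8, and C8 is double-bonded to C4, with the two substituents drawn trans across that double bond.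

Two bonds form in both reactions: C2-C8 forms, and O6-C4 forms. C2-N5 drops to a double bond and C8-C4 drops to a single bond. No bond breaks as drawn. The changed group sits directly on a reacting atom: C4 gains a bond to O6.

Each product is a neutral dihydroisoxazole, a five-membered ring of C2, N5, O6, C4 and C8. The cyclopropyl group stays on C2, the aldehyde group on C8, and the trifluoromethyl or ethyl group on C4.

The barriers are told at B3LYP-D3(BJ)/def2-SVP, in the gas phase, all of them; both kinds of energy are asked on one set of geometries, optimised at B3LYP-D3(BJ)/def2-SVP, with the harmonic frequencies from there; the zero of both barriers is the separated molecules; which barrier is the lower is said only for gaps over 1.0 kcal/mol; the zero-point-corrected energy is the electronic energy plus the zero-point energy of the harmonic vibrations.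

In electronic energy, the trifluoromethyl member has a barrier of 2.6 kcal/mol and the ethyl member one of 5.3 kcal/mol: the two lie 2.7 kcal/mol apart, and the trifluoromethyl member has the lower barrier.

The trifluoromethyl member's barrier stands at 3.4 kcal/mol and the ethyl member's at 6.1 kcal/mol in the zero-point-corrected energy: the trifluoromethyl member has the lower one, by 2.7 kcal/mol.

Going from electronic energy to the zero-point-corrected energy, the barrier of the trifluoromethyl member moves by +0.8 kcal/mol, that of the ethyl member by +0.8 kcal/mol; the gap, the ethyl member's barrier less the trifluoromethyl member's, stays at +2.7 kcal/mol: no move, to the tenth.

For the 781 pairs counted in this class, which 884 reactions make up, by size, the median move is 0.8 kcal/mol for a barrier and 0.2 kcal/mol for a gap, and eight gaps of ten move by 0.4 kcal/mol or less; 445 of the pairs have a gap that is called in electronic energy: in the zero-point-corrected energy the order is kept in 422 of these, turned round in none and too close to call in 23; this pair is one of those counted.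

With a further pair of the class in view, the gap in electronic energy stands for the gap in the zero-point-corrected energy, give or take 0.4 kcal/mol in eight cases of ten; a barrier by itself moves by 0.8 kcal/mol in the median, at least twice as far as a gap (0.2 kcal/mol); how true the harmonic treatment is lies outside these numbers.

This pair's own move of the gap, 0.0 kcal/mol, lies within the 0.4 kcal/mol of eight in ten; and the order stands: the lower barrier is the trifluoromethyl member's in electronic energy and in the zero-point-corrected energy.

How often such an estimate holds was counted on some computed cases of the class; for further cases it may hold less often.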